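Start with what sits on the reacting atoms in this step: `CCC[N+:10]#[C-:8].CO[c:1]1[n:3][n:9][c:4](OC)[n:2][n:11]1>>CCC[N:10]=[C:8]1[C@:1]2(OC)[N:3]=[N:9][C@@:4]1(OC)[N:2]=[N:11]2`. In the isocyanide, C8 is the terminal carbon, with a formal negative charge, and it is bonded to N10 alone. N10 has the formal positive charge and carries the propyl chain. The other partner is a six-membered ring of two carbons and four nitrogens. There, C1 and C4 each carry a methoxy group. C1 has N3 and N11 as ring neighbours, and C4 has N9 and N2. N3 is bonded to N9, and N2 to N11.

The step drawn here, read from left to right, is a [4+1] cycloaddition of an isocyanide to a 1,2,4,5-tetrazine.

What must change? C8-C1 forms and C8-C4 forms, two new bonds to one carbon. N9-N3 rises to a double bond, and so does N11-N2. C1-N3, C1-N11, N2-C4 and C4-N9 each drop to a single bond. C8-N10 is drawn double in the product.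

How high is the barrier of this step? From where is it counted, and how far does the number move with the method and the medium?

The level is ωB97M-V/def2-TZVP//B3LYP-D3(BJ)/def2-SVP in the gas phase, the energies are given in electronic energy and a barrier is counted from the separated molecules, unless something else is named. The calculation gives this saddle point a barrier of 20.7 kcal/mol in electronic energy above the separated molecules at ωB97M-V/def2-TZVP//B3LYP-D3(BJ)/def2-SVP in the gas phase.

Where else can the count begin? You have a second starting point: the complex that the two partners form. The same saddle point carries a barrier of 27.3 kcal/mol in electronic energy above the complex of the two partners at ωB97M-V/def2-TZVP//B3LYP-D3(BJ)/def2-SVP in the gas phase. Now take the two zeros at the level of the geometry itself. Counted from the complex of the two partners the barrier in electronic energy at B3LYP-D3(BJ)/def2-SVP in the gas phase is 9.0 kcal/mol higher than counted from the separated molecules. Keep basis-set superposition in mind: with a double-zeta basis, partners that sit close use each other's basis functions, so the complex and the saddle point both come out a few kcal/mol too low relative to the separated molecules.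

Next, keep the geometries and change the method. What does each one give? On the geometries optimised at B3LYP-D3(BJ)/def2-SVP, the saddle point's and those of the minima on both sides, the barrier in electronic energy above the separated molecules in the gas phase comes to 16.5 kcal/mol at B3LYP-D3(BJ)/def2-SVP, 15.5 kcal/mol at B3LYP-D3(BJ)/6-31G(d), 10.1 kcal/mol at PBE0-D3(BJ)/def2-SVP, 21.6 kcal/mol at ωB97X-D/def2-TZVP and 20.7 kcal/mol at ωB97M-V/def2-TZVP.

Now set each method beside the level of the geometry. Going from B3LYP-D3(BJ)/def2-SVP to B3LYP-D3(BJ)/6-31G(d)//B3LYP-D3(BJ)/def2-SVP, in electronic energy in the gas phase, moves the barrier, counted from the separated molecules, by 1.0 kcal/mol: the two values count as about the same. Which way do the other two go? Going from B3LYP-D3(BJ)/def2-SVP to PBE0-D3(BJ)/def2-SVP//B3LYP-D3(BJ)/def2-SVP, in electronic energy in the gas phase, lowers the barrier, counted from the separated molecules, by 6.4 kcal/mol. For the last pairing, going from B3LYP-D3(BJ)/def2-SVP to ωB97X-D/def2-TZVP//B3LYP-D3(BJ)/def2-SVP, in electronic energy in the gas phase, raises the barrier, counted from the separated molecules, by 5.1 kcal/mol.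

What happens once a continuum surrounds the molecules? Two models and two media give four cases. The barrier, counted from the separated molecules, moves by 0.6 kcal/mol on the way from the gas phase into a conductor-like polarizable continuum model of acetonitrile, at B3LYP-D3(BJ)/def2-SVP, in electronic energy: the two values count as about the same. With the second model, the barrier, counted from the separated molecules, rises by 1.7 kcal/mol on the way from the gas phase into the SMD (solvation model based on density) continuum model of acetonitrile, at B3LYP-D3(BJ)/def2-SVP, in electronic energy. Now the other medium: the barrier, counted from the separated molecules, moves by 0.6 kcal/mol on the way from the gas phase into a conductor-like polarizable continuum model of toluene, at B3LYP-D3(BJ)/def2-SVP, in electronic energy: the two values count as about the same. With the second model there, the barrier, counted from the separated molecules, rises by 2.3 kcal/mol on the way from the gas phase into the SMD (solvation model based on density) continuum model of toluene, at B3LYP-D3(BJ)/def2-SVP, in electronic energy.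

Where does the step lead? The path has a reaction energy of 8.9 kcal/mol in electronic energy between the minima at the two ends of the path at ωB97M-V/def2-TZVP//B3LYP-D3(BJ)/def2-SVP in the gas phase. The step shows a reaction energy of 12.1 kcal/mol in electronic energy between the minima at the two ends of the path at B3LYP-D3(BJ)/def2-SVP in the gas phase.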